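`C/[N:5]=[C:1](C)\[C:6](C)=[CH:2]/N`

Both structures carry a methyl group on N5, a methyl group on C1 and an amino group on C2, and they part only at C6. The methyl member, `C/[N:5]=[C:1](C)\[C:6](C)=[CH:2]/N`, has a methyl group on C6; the hydrogen member, `C/[N:5]=[C:1](C)\[CH:6]=[CH:2]/N`, has a hydrogen there. Ring closure is drawn for the methyl member as `C/[N:5]=[C:1](C)\[C:6](C)=[CH:2]/N>>C[N:5]1[C:1](C)=[C:6](C)[C@H:2]1N` and for the hydrogen member as `C/[N:5]=[C:1](C)\[CH:6]=[CH:2]/N>>C[N:5]1[C:1](C)=[CH:6][CH:2]1N`. The product holds a four-membered ring of N5, C1, C6 and C2. C2-N5 forms, C6-C2 drops to a single bond, C1-C6 rises to a double bond and C1-N5 drops to a single bond. C6 takes up no new partner, but it stands in the ring, bonded to C1 and to C2. The group that varies thus sits next to C2, the carbon that gains the new bond.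

The forecaster reasoned that closing the ring would push the group on C6 toward the methyl group on C1. It expected a methyl group on C6 to press against that neighbour already at the transition state, while a hydrogen there should cost less. It thought that a methyl group on C6 would leave the double bond to C2 with more stabilisation to lose. The forecaster judged that the barrier would go with the ring being built and that any small electronic push from the methyl group would count for less. The forecaster expected the hydrogen member to have the lower barrier and guessed a size for the gap.

Energies are given in electronic energy at ωB97M-V/def2-TZVP//B3LYP-D3(BJ)/def2-SVP in the gas phase, unless something else is named, and a barrier is counted from the minimum at the reactant end of the path. The blind forecast that the hydrogen member would have the lower barrier does not hold: the barrier in electronic energy above the minimum at the reactant end of the path at ωB97M-V/def2-TZVP//B3LYP-D3(BJ)/def2-SVP in the gas phase for the methyl member, 60.7 kcal/mol, is lower than that for the hydrogen member, 62.3 kcal/mol. On the size of the difference, the blind forecast of 1.5 kcal/mol for the gap by which the hydrogen member would lie below the other, both barriers taken in electronic energy above the minimum at the reactant end of the path at ωB97M-V/def2-TZVP//B3LYP-D3(BJ)/def2-SVP in the gas phase, came out 3.1 kcal/mol too large. From one member to the other, the barrier in electronic energy above the minimum at the reactant end of the path at ωB97M-V/def2-TZVP//B3LYP-D3(BJ)/def2-SVP in the gas phase of the methyl member lies 1.6 kcal/mol below that of the hydrogen member.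

By bond order is meant the Wiberg bond order in the IAO basis, at B3LYP-D3(BJ)/def2-SVP. The bond to ask about at each saddle point is C2-N5, the new bond at the neighbour of C6. At the two saddle points, C2-N5 at the transition state of the hydrogen member, 2.33 Å, and that bond at the transition state of the methyl member, 2.33 Å, are about the same. Along the path, the transition state of the hydrogen member is early. For the other member, the transition state of the methyl member is central.

The products at the end of the path come next: the reaction energy in electronic energy between the minima at the two ends of the path at ωB97M-V/def2-TZVP//B3LYP-D3(BJ)/def2-SVP in the gas phase for the hydrogen member, 15.4 kcal/mol, is higher than that for the methyl member, 12.5 kcal/mol. The hydrogen member also shows a 59.3 kcal/mol barrier in electronic energy above the minimum at the reactant end of the path at B3LYP-D3(BJ)/def2-SVP in the gas phase for the hydrogen member. The methyl member shows a 56.8 kcal/mol barrier in electronic energy above the minimum at the reactant end of the path at B3LYP-D3(BJ)/def2-SVP in the gas phase for the methyl member.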